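`CO[C:7]1=[CH:3]C[CH:1]=[CH:4]1.O=C[C:6](Cl)=[CH2:8]`

I start with the ring in which the bonds change. At the transition state the reacting atoms form a ring of six atoms: C1, C4, C7, C3, C6, C8. The shape is endo, with the aldehyde carbonyl group s-cis to the C6-C8 double bond.

I take the diene `COC1=CCC=C1`, with labels `CO[C:7]1=[CH:3]C[CH:1]=[CH:4]1`. C7 bears the methoxy group. C3 and C1 are the two ends, and a methylene group links them.

I take the other reactant `C=C(Cl)C=O`, with labels `O=C[C:6](Cl)=[CH2:8]`. C6 bears the chlorine and the aldehyde group. C8 is the methylene end.

Now I go bond by bond. C3-C6 forms. C1-C8 forms. C3-C7 drops to a single bond. C4-C1 drops to a single bond. C6-C8 drops to a single bond. C7-C4 rises to a double bond. I arrive at the bicyclic product `COC1=C[C@@H]2C[C@H]1[C@](Cl)(C=O)C2`.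

The step is clear to me. How high is its barrier? And what does one number mean, when the same saddle point is evaluated in several ways?

I fix a convention. Here barriers are counted from the separated molecules; unless something else is named they are given in electronic energy, in the gas phase, at ωB97M-V/def2-TZVP//B3LYP-D3(BJ)/def2-SVP.

In that convention the saddle point has a barrier of 11.2 kcal/mol in electronic energy above the separated molecules at ωB97M-V/def2-TZVP//B3LYP-D3(BJ)/def2-SVP in the gas phase.

What do the other levels give on the same geometries? I set them side by side: with the saddle point and the minima on both sides kept as optimised at B3LYP-D3(BJ)/def2-SVP, the barrier in electronic energy above the separated molecules in the gas phase comes to 2.9 kcal/mol at B3LYP-D3(BJ)/def2-SVP, 7.7 kcal/mol at M06-2X/6-311+G(d,p), 6.5 kcal/mol at M06-2X/6-31G(d), 5.0 kcal/mol at PBE0-D3(BJ)/def2-TZVP and 11.2 kcal/mol at ωB97M-V/def2-TZVP.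

Next I take each shift against the geometry's own level. For one, in electronic energy in the gas phase, the change from B3LYP-D3(BJ)/def2-SVP to M06-2X/6-311+G(d,p)//B3LYP-D3(BJ)/def2-SVP raises the barrier, counted from the separated molecules, by 4.8 kcal/mol. With the other basis set, in electronic energy in the gas phase, the change from B3LYP-D3(BJ)/def2-SVP to M06-2X/6-31G(d)//B3LYP-D3(BJ)/def2-SVP raises the barrier, counted from the separated molecules, by 3.6 kcal/mol. For the third functional, in electronic energy in the gas phase, the change from B3LYP-D3(BJ)/def2-SVP to PBE0-D3(BJ)/def2-TZVP//B3LYP-D3(BJ)/def2-SVP raises the barrier, counted from the separated molecules, by 2.1 kcal/mol.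

What does a surrounding medium do to the barrier? I begin with acetonitrile: going from the gas phase to a conductor-like polarizable continuum model of acetonitrile at B3LYP-D3(BJ)/def2-SVP, in electronic energy, moves the barrier, counted from the separated molecules, by 0.4 kcal/mol, which counts as about the same. In the second model, going from the gas phase to the SMD (solvation model based on density) continuum model of acetonitrile at B3LYP-D3(BJ)/def2-SVP, in electronic energy, moves the barrier, counted from the separated molecules, by 0.9 kcal/mol, which counts as about the same. I turn to toluene, where going from the gas phase to a conductor-like polarizable continuum model of toluene at B3LYP-D3(BJ)/def2-SVP, in electronic energy, moves the barrier, counted from the separated molecules, by 0.3 kcal/mol, which counts as about the same. To close, going from the gas phase to the SMD (solvation model based on density) continuum model of toluene at B3LYP-D3(BJ)/def2-SVP, in electronic energy, raises the barrier, counted from the separated molecules, by 1.1 kcal/mol.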